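I start from what the forecaster could see: the structures and the bonds that change, and no number of the calculation. Here is the reaction as drawn: `Fc1cccc([N:3]=[N+:6]=[N-:7])c1.N#CC[CH:5]=[CH2:4]>>N#CC[C@H:5]1[N:7]=[N:6][N:3](c2cccc(F)c2)[CH2:4]1`. As drawn, from left to right, this step is a 1,3-dipolar cycloaddition of an azide to an alkene. Partner A is `[N-:7]=[N+:6]=[N:3]c1cccc(F)c1`, which bears N3, N6 and N7, and partner B is `[CH2:4]=[CH:5]CC#N`, which bears C4 and C5.

I read the atoms. N3 carries the fluorinated phenyl ring. N7 is the terminal nitrogen of the chain, and N6 stands in the middle. C4 is the methylene end of the alkene. C5 bears the cyanomethyl group. Two bonds form: N3-C4 and N7-C5. C4-C5 drops to a single bond. N3-N6 drops to a single bond. The product holds a five-membered ring of N3, N6, N7, C5 and C4.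

Now the forecaster's reasoning. The forecaster reasoned that the nitrile would pull on the alkene only weakly across one carbon. It judged the alkene to be close to an unactivated one. It expected the azide to add to such an alkene only with effort. The forecaster reasoned that the pairing of two molecules would cost entropy. It expected the free-energy barrier from the complex to lie well above the electronic one. The forecaster thought C4 would be easier to reach, and mistook N7 for the more nucleophilic end of the dipole, which in an azide is the substituted nitrogen, N3. It expected N3-C4 to be shorter than N7-C5. It expected both bonds to stay long at the saddle point. The forecaster judged the reaction to be quite exothermic. It reasoned that the azide bend would be only partly developed. It concluded that the transition state would be central.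

Now I go to the calculation. The path runs in one stage. I take the forming bonds one at a time. The optimised transition state has N3-C4 at 2.13 Å at the transition state. The forecast of 2.15 Å for N3-C4 proved 0.02 Å too long, which counts as a hit. I turn to the bond at C5. The saddle point has N7-C5 at 2.13 Å. The forecast of 2.30 Å for N7-C5 proved 0.17 Å too long. N3-C4 at the transition state, 2.13 Å, and N7-C5, 2.13 Å, are about the same. For a yardstick I read N3-C4 at 1.46 Å at the product end of the path and N7-C5 at 1.49 Å.

Next I want bond orders and charges. Charges are IAO charges and bond orders are Wiberg bond orders in the IAO basis, at B3LYP-D3(BJ)/def2-SVP. I read an N3-C4 bond order of 0.34 at the transition state and an N7-C5 bond order of 0.37. The bond order of N3-C4 at the transition state, 0.34, and that of N7-C5, 0.37, are about the same. The bonds already in place carry an N3-N6 bond order of 1.40 at the transition state, a C4-C5 bond order of 1.54 and an N7-N6 bond order of 2.09. I scale the forming bonds against their whole change. N3-C4 stands at 35% of its change in bond order, and N7-C5 stands at 37% of its change in bond order. The two forming bonds have made 36% of their change in bond order on average. As for the look of the saddle point, the blind forecast that the transition state would be central does not hold: the saddle point is early.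

Does charge move between the partners? Partner A has taken up 0.04 e of charge at the transition state, and partner B has given up 0.04 e of charge at the transition state. On the atoms I pair -0.25 e on N3 at the reactant end of the path with -0.17 e on N3 at the transition state. For the methylene end I pair -0.29 e on C4 at the reactant end of the path with -0.25 e on C4 at the transition state. I compare the two frontier pairings. The gap from the HOMO of partner A to the LUMO of partner B at B3LYP-D3(BJ)/def2-SVP, 6.4 eV, and the gap from the HOMO of partner B to the LUMO of partner A at B3LYP-D3(BJ)/def2-SVP, 6.4 eV, are about the same.

Now the energies. Energies are given in free energy (low modes after Grimme, 1 atm) at ωB97M-V/def2-TZVP//B3LYP-D3(BJ)/def2-SVP in the gas phase and a barrier is counted from the complex of the two partners, unless something else is named. Closing the ring comes with a reaction energy of -21.1 kcal/mol at ωB97M-V/def2-TZVP//B3LYP-D3(BJ)/def2-SVP in the gas phase, in free energy (low modes after Grimme, 1 atm), between the minima at the two ends of the path. I open the climb with the cost of bending the partners. The electronic distortion energy of partner B at B3LYP-D3(BJ)/def2-SVP in the gas phase, 7.7 kcal/mol, is smaller than that of partner A, 22.3 kcal/mol. Against that stands an electronic interaction energy of -17.8 kcal/mol between the two distorted partners at the transition state at B3LYP-D3(BJ)/def2-SVP in the gas phase. The calculation has a 12.3 kcal/mol barrier at B3LYP-D3(BJ)/def2-SVP in the gas phase, in electronic energy, above the separated molecules. Last comes a 25.1 kcal/mol barrier at ωB97M-V/def2-TZVP//B3LYP-D3(BJ)/def2-SVP in the gas phase, in free energy (low modes after Grimme, 1 atm), above the complex of the two partners. The blind forecast of 27.0 kcal/mol for the barrier in free energy (low modes after Grimme, 1 atm) above the complex of the two partners at ωB97M-V/def2-TZVP//B3LYP-D3(BJ)/def2-SVP in the gas phase proved 1.9 kcal/mol too high, which counts as a hit.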